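Start with what sits on the reacting atoms, as drawn: `C[C:9]#[N+:5][CH2-:1].C[C:6]#[C:7]c1cccnc1>>C[C:9]1=[N:5][CH2:1][C:6](C)=[C:7]1c1cccnc1`. On the left, the ylide `C[C:9]#[N+:5][CH2-:1]` carries a methyl group on C9, and C9 is joined by a triple bond to N5. N5 bears the formal positive charge. Its other neighbour is C1, a methylene end with two hydrogens and the formal negative charge. The other partner, `C[C:6]#[C:7]c1cccnc1`, is an alkyne with its triple bond between C6 and C7. C6 carries a methyl group. C7 carries a pyridine ring, joined through a ring carbon; one further ring carbon stands between that point and the ring nitrogen. Neither alkyne carbon bears a hydrogen. Each of the four carbons that react has its own surroundings: a methyl group on C9 and on C6, two hydrogens on C1, the pyridine ring on C7.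

The step drawn here, read from left to right, is a 1,3-dipolar cycloaddition of a nitrile ylide to an alkyne.

Now the bonds. Two bonds form, C9-C7 and C1-C6, and none of the bonds drawn in the two partners breaks. The atoms C9, N5 and C1 of the ylide and the atoms C6 and C7 of the alkyne close up into one ring of five atoms, `C[C:9]1=[N:5][CH2:1][C:6](C)=[C:7]1c1cccnc1`. Walking round that ring from C9, there is a double bond to N5, a single bond to C1, a single bond to C6, a double bond to C7, and a single bond back to C9. C7-C6 is drawn triple in the alkyne and double in the product. The carbon-nitrogen triple bond of the ylide stands as a double bond in the ring. The formal charges on N5 and C1 are gone in the drawn product, which is a neutral molecule. The substituents stay on their atoms: the methyl group on C9, the methyl group on C6, the pyridine ring on C7. C1 keeps its two hydrogens and lies between N5 and C6 as the methylene group of the ring. The pyridine ring therefore stands on the ring carbon next to C9, and the methyl-bearing C6 stands next to C1.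

How far have C9-C7 and C1-C6 come at the saddle point of this step?

A bond's progress is the share made of its change in Wiberg bond order from end to end of the path; the energies, electronic, in the gas phase, at B3LYP-D3(BJ)/def2-SVP, count from the complex of the two partners. 12.3 kcal/mol up to the saddle point, -83.5 kcal/mol from end to end of the path. The saddle point in numbers: C9-C7 2.48 Å (bond order 0.16) and C1-C6 2.46 Å (bond order 0.22). At the saddle point the two forming bonds have come 18% of their way on the mean; its class, 207 steps computed alike, has a median of 19%, with eight of ten from 16% to 20%: this step lies inside that span. Of these steps the half with a reaction energy of -86.8 kcal/mol or under has its saddle points at a median of 18%, the other half at 19%: within a point of each other: in this class the two halves do not part; this step is of the less downhill half. Its class beside two others computed alike, in the order of their median reaction energies; each gives that median and the median of how far the bonds have come at the saddle points: this step's own class, 207 steps: -86.8 kcal/mol, 19%; 66 steps of the kind a 1,3-dipolar cycloaddition of a diazo compound to an imine: -14.9 kcal/mol, 37%; 328 steps of the kind a loss of dinitrogen from a 2,5-disubstituted tetrazole to a nitrile imine: +20.2 kcal/mol, 68%. In this step's class the bonds have come within 3 points of the class's median in eight of ten or more of the steps: so much to allow for on a next step of the class.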